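In `CO[c:8]1[cH:1][cH:9]o[cH:2]1.Fc1cccc(C[CH:3]=[O:6])c1>>CO[C:8]1=[CH:1][C@H:9]2O[C@@H:2]1[O:6][C@H:3]2Cc1cccc(F)c1`, the bonds to be made are C9-C3 and C2-O6. C3-O6 drops to a single bond, C1-C8 rises to a double bond, and C9-C1 and C8-C2 each drop to a single bond. What has to be known about these atoms? C2 and C9 are the ring carbons bonded to the ring oxygen, C8 carries the methoxy group, and C3 and O6 are the carbon and the oxygen of the aldehyde group.

As drawn, from left to right, this step is a hetero-Diels-Alder reaction of a diene with a heterodienophile.

At the saddle point the reacting atoms form a ring of six atoms, and its shape is endo. That saddle point and the minima on both sides were optimised at B3LYP-D3(BJ)/def2-SVP; each other level here is a single point on those structures. A sceptic has two things to ask of any barrier. At which level was it obtained? And how far does the number shift when the level changes? Here the level is B3LYP-D3(BJ)/def2-SVP in the gas phase, energies are told in electronic energy and a barrier is measured from the separated molecules, save where something else is named.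

Five other levels stand beside this one. What does the first of them do to the number? Set against B3LYP-D3(BJ)/def2-SVP, B3LYP/6-31G(d)//B3LYP-D3(BJ)/def2-SVP raises the barrier, counted from the separated molecules, by 10.7 kcal/mol; both barriers are in electronic energy in the gas phase. The second needs the same question, and the calculation answers that set against B3LYP-D3(BJ)/def2-SVP, M06-2X/6-311+G(d,p)//B3LYP-D3(BJ)/def2-SVP raises the barrier, counted from the separated molecules, by 4.1 kcal/mol; both barriers are in electronic energy in the gas phase. For the third, set against B3LYP-D3(BJ)/def2-SVP, PBE0-D3(BJ)/def2-TZVP//B3LYP-D3(BJ)/def2-SVP raises the barrier, counted from the separated molecules, by 1.3 kcal/mol; both barriers are in electronic energy in the gas phase. The fourth has to be checked on its own, and there set against B3LYP-D3(BJ)/def2-SVP, ωB97M-V/def2-TZVP//B3LYP-D3(BJ)/def2-SVP raises the barrier, counted from the separated molecules, by 4.3 kcal/mol; both barriers are in electronic energy in the gas phase. That leaves the fifth: set against B3LYP-D3(BJ)/def2-SVP, ωB97X-D/def2-TZVP//B3LYP-D3(BJ)/def2-SVP raises the barrier, counted from the separated molecules, by 7.1 kcal/mol; both barriers are in electronic energy in the gas phase.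

A shift alone leaves the absolute figures open. What is each barrier? Keeping the structures of the saddle point and of the minima on both sides as B3LYP-D3(BJ)/def2-SVP gave them, the barrier in electronic energy above the separated molecules in the gas phase is 18.3 kcal/mol at B3LYP-D3(BJ)/def2-SVP, 29.0 kcal/mol at B3LYP/6-31G(d), 22.4 kcal/mol at M06-2X/6-311+G(d,p), 19.6 kcal/mol at PBE0-D3(BJ)/def2-TZVP, 22.6 kcal/mol at ωB97M-V/def2-TZVP and 25.4 kcal/mol at ωB97X-D/def2-TZVP.

One quantity remains: how do the two sides of the step compare in energy, taken in the same order? The account opens with a -0.4 kcal/mol reaction energy at B3LYP-D3(BJ)/def2-SVP in the gas phase, in electronic energy, between the separate, relaxed molecules of the two sides. Next stands a 4.4 kcal/mol reaction energy at B3LYP/6-31G(d)//B3LYP-D3(BJ)/def2-SVP in the gas phase, in electronic energy, between the separate, relaxed molecules of the two sides, and then comes a -3.9 kcal/mol reaction energy at M06-2X/6-311+G(d,p)//B3LYP-D3(BJ)/def2-SVP in the gas phase, in electronic energy, between the separate, relaxed molecules of the two sides. The sceptic then reads a -5.3 kcal/mol reaction energy at PBE0-D3(BJ)/def2-TZVP//B3LYP-D3(BJ)/def2-SVP in the gas phase, in electronic energy, between the separate, relaxed molecules of the two sides. The remaining two figures are a -4.5 kcal/mol reaction energy at ωB97M-V/def2-TZVP//B3LYP-D3(BJ)/def2-SVP in the gas phase, in electronic energy, between the separate, relaxed molecules of the two sides and a -0.7 kcal/mol reaction energy at ωB97X-D/def2-TZVP//B3LYP-D3(BJ)/def2-SVP in the gas phase, in electronic energy, between the separate, relaxed molecules of the two sides.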